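Student: Looking at `COC(=O)c1ccc([C:5]#[C:9][CH2:1][O:7][S:8]C)cc1>>COC(=O)c1ccc([C:5](=[C:9]=[CH2:1])[S@@:8](C)=[O:7])cc1`, which bonds change, how high is the barrier, and what does the transition state look like?

Tutor: Seeing only the structures, the forecaster thought of a closed loop: electrons would shift around it and no formal charge would be created. As drawn, from left to right, this step is a [2,3]-sigmatropic rearrangement of a propargylic sulfenate to an allenyl sulfoxide.

Let us read the drawing slowly. In the reactant, C1 is a methylene carbon bound to O7, and O7 is bound to S8, which carries a methyl group. On its other side C1 is joined to C9, and C9 is triple-bonded to C5. C5 bears the aromatic ring, with the ester group at its far position. In the product, S8 stands on C5 and keeps O7, while C5, C9 and C1 make up the allene. So C5-S8 forms and C1-O7 breaks. C9-C1 rises to a double bond, O7-S8 rises to a double bond, and C5-C9 goes from triple to double.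

The forecaster pictured S8 swinging through a five-membered cyclic arrangement towards C5. It reasoned that a closed shift of this sort should cost less than a bond homolysis. The forecaster expected the aryl ring to make C5 a slightly better acceptor for the sulfur lone pair, and it thought that this should ease the barrier a little. The forecaster argued that a weak oxygen-sulfur linkage would give way to a strong, polarized sulfoxide bond, so the step should release energy. It concluded that the transition state should be early, with C1-O7 only moderately stretched and C5-S8 still long. It guessed a figure for the barrier and a distance for each of those two bonds.

Now we can turn to the calculation, starting with the energy. Unless something else is named, an energy here is an electronic energy at ωB97M-V/def2-TZVP on geometries from B3LYP-D3(BJ)/def2-SVP in the gas phase, and a barrier is counted from the minimum at the reactant end of the path. Does the surrounding medium matter for this barrier? Going from the gas phase to the SMD (solvation model based on density) continuum model of acetonitrile at B3LYP-D3(BJ)/def2-SVP, in electronic energy, moves the barrier, counted from the minimum at the reactant end of the path, by 0.1 kcal/mol, which counts as about the same. For the other medium, going from the gas phase to the SMD (solvation model based on density) continuum model of toluene at B3LYP-D3(BJ)/def2-SVP, in electronic energy, moves the barrier, counted from the minimum at the reactant end of the path, by 0.4 kcal/mol, which counts as about the same. And how high is the barrier itself, level by level? The barrier in electronic energy above the minimum at the reactant end of the path in the gas phase, always with the saddle point and the minima on both sides as optimised at B3LYP-D3(BJ)/def2-SVP, comes to 21.4 kcal/mol at B3LYP-D3(BJ)/def2-SVP, 19.8 kcal/mol at B3LYP-D3(BJ)/6-31G(d), 24.3 kcal/mol at M06-2X/def2-TZVP, 21.9 kcal/mol at PBE0-D3(BJ)/def2-SVP and 22.1 kcal/mol at ωB97M-V/def2-TZVP. The blind forecast of 21.0 kcal/mol for the barrier in electronic energy above the minimum at the reactant end of the path at ωB97M-V/def2-TZVP//B3LYP-D3(BJ)/def2-SVP in the gas phase came out 1.1 kcal/mol too low, which counts as a hit.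

Next, the saddle point itself, which has a single imaginary frequency of 306i cm-1. Let us take the new bond to sulfur. The optimised structures have a C5-S8 distance of 1.87 Å at the product end of the path and a C5-S8 distance of 2.29 Å at the transition state. The forecast of 2.45 Å for C5-S8 came out 0.16 Å too long.

Now the bond that is being lost. Here the path offers a C1-O7 distance of 1.43 Å at the reactant end of the path and a C1-O7 distance of 1.88 Å at the transition state. The forecast of 1.95 Å for C1-O7 came out 0.07 Å too long, which counts as a hit.

Which of the two bonds carries the motion across the saddle point? Of the stretching of the two forming and breaking bonds in the imaginary mode, C1-O7 makes up 80%.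

Distances are one measure, and bond orders are another. By bond order is meant the Wiberg bond order in the IAO basis, by charge the IAO charge, at B3LYP-D3(BJ)/def2-SVP. The saddle point has a bond order of 0.41 for C5-S8 at the transition state and a bond order of 0.48 for C1-O7. The other three bonds of the ring stand at a bond order of 1.42 for C9-C1, a bond order of 2.21 for C5-C9 and a bond order of 1.12 for O7-S8.

What about the sulfur-oxygen link? The reactant end carries 0.33 e on S8 at the reactant end of the path, and the saddle point carries 0.70 e on S8 at the transition state. Its partner atom has -0.49 e on O7 at the reactant end of the path, and then -0.65 e on O7 at the transition state.

That leaves the look of the transition state. C5-S8 has covered 52% of the way to its product bond order, and C1-O7 has covered 50% of the way to its product bond order. Along the path C5-S8 and C1-O7 change together. On average the two forming and breaking bonds stand at 51% of their change in bond order at the transition state. The blind forecast that the transition state would be early does not hold: the saddle point is central.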